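`CC/[N:2]=[C:5](\COC)[N:7](C)[C:1](C)=O>>CC[N:2](/[C:5](COC)=[N:7]/C)[C:1](C)=O`

`CC/[N:2]=[CH:5]/[N:7](C)[C:1](C)=O>>CC[N:2](/[CH:5]=[N:7]/C)[C:1](C)=O`

As drawn, from left to right, either reaction is a 1,3-shift of an acyl group between the two nitrogens of an amidine.

Both reactions share one skeleton: an amidine whose central carbon, C5, is bonded to the two nitrogens N2 and N7. In each reactant, N2 carries an ethyl group and is joined to C5 by a double bond, while N7 carries a methyl group and an acetyl group, whose carbonyl carbon is C1, and is joined to C5 by a single bond. The bond changes are the same in the methoxymethyl member and the hydrogen member. The C1-N2 bond forms and the C1-N7 bond breaks. In the same step, N7-C5 rises to a double bond and C5-N2 drops to a single bond. The acetyl group ends on N2, with its own methyl group and oxygen unchanged. The one group that differs stands on C5: the methoxymethyl member has a methylene carbon bearing a methoxy group there, and the hydrogen member has a hydrogen atom. C5 is bonded directly to N2 and N7, the atoms at which a bond to C1 forms and breaks. Each product is an amidine with ethyl and acetyl groups on N2, and with N7, now bearing its methyl group alone, doubly bonded to C5.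

Gaps of 1.0 kcal/mol or less are left uncalled; no structure is optimised anew in the solvent model: the geometries are the gas-phase ones; the numbers compared are electronic energies at B3LYP-D3(BJ)/def2-SVP; either member's barrier starts from the reactant at its lowest located minimum.

The methoxymethyl member comes to a barrier of 30.8 kcal/mol in the gas phase, the hydrogen member to one of 40.8 kcal/mol: the two lie 10.0 kcal/mol apart, and the methoxymethyl member has the lower barrier.

In a conductor-like polarizable continuum model of acetonitrile the barrier is 28.3 kcal/mol for the methoxymethyl member and 38.7 kcal/mol for the hydrogen member, a gap of 10.4 kcal/mol with the methoxymethyl member as the lower.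

From the gas phase to the conductor-like model of acetonitrile the methoxymethyl member's barrier moves by -2.5 kcal/mol and the hydrogen member's by -2.1 kcal/mol: the gap (the hydrogen member's barrier less the methoxymethyl member's) goes from +10.0 kcal/mol to +10.4 kcal/mol and so moves by 0.4 kcal/mol.

For the 71 pairs counted in this class, which 64 reactions make up, the same change of medium moves a barrier by 2.1 kcal/mol in the median and a pair's gap by 1.3 kcal/mol, sizes without sign; eight of ten gaps move by 1.9 kcal/mol or less; where the gap is called in the gas phase, in 50 pairs, the order holds in the conductor-like model of acetonitrile in 39, turns in 1 and is too close to call in 10; this pair is one of those counted.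

When a further pair of the class is taken up, the estimate of the gap in the conductor-like model of acetonitrile is the gap in the gas phase, to within 1.9 kcal/mol in eight cases of ten; the barriers themselves move somewhat further: 2.1 kcal/mol in the median against 1.3 kcal/mol, less than twice as far; what is counted is how the change of medium carries through a pair, not the error of the continuum model.

Worked on this pair: a move of 0.4 kcal/mol, within the 1.9 kcal/mol that eight of ten keep; the methoxymethyl member has the lower barrier in the gas phase and in the conductor-like model of acetonitrile alike: the order holds.

How often such an estimate holds was counted on some computed cases of the class; for further cases it may hold less often.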